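Five atoms make up the ring at the saddle point of this reaction, `N#CC[N:2]=[N+:1]=[N-:8].COC(=O)C[C:7]#[C:5]C>>COC(=O)C[c:7]1[n:8][n:1][n:2](CC#N)[c:5]1C`: N2, N1 and N8 from the azide `N#CCN=[N+]=[N-]`, and C5 and C7 from the alkyne `CC#CCC(=O)OC`.

As drawn, from left to right, this step is a 1,3-dipolar cycloaddition of an azide to an alkyne.

Reading the drawing the way I read any planned reaction, N8 is the terminal nitrogen of the azide, and N2 carries a methylene bearing the cyano group. The alkyne has a methyl group on C5 and, on C7, a methylene leading to the methyl ester. Two new bonds form, N2-C5 and N8-C7. In the product `COC(=O)C[c:7]1[n:8][n:1][n:2](CC#N)[c:5]1C`, N2 keeps its methylene and cyano group, C5 keeps the methyl group and C7 keeps the ester side chain, all on a five-membered ring of three nitrogens and two carbons.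

A drawing puts no price on any of this. How high is the barrier for this step? How much energy does the whole step release? And how far do those two numbers differ from one level of theory to the next?

The saddle point and the minima on both sides were optimised at B3LYP-D3(BJ)/def2-SVP, and the other levels here are single points on those structures. For the energies, the setting, unless another is named: electronic energy, B3LYP-D3(BJ)/def2-SVP, the gas phase, with a barrier measured from the separated molecules. That level supplies a 12.0 kcal/mol barrier at B3LYP-D3(BJ)/def2-SVP in the gas phase, in electronic energy, above the separated molecules. For the whole step, the calculation arrives at a reaction energy of -76.7 kcal/mol at B3LYP-D3(BJ)/def2-SVP in the gas phase, in electronic energy, between the separate, relaxed molecules of the two sides.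

A first single point on that saddle point and those minima puts the step at a 15.6 kcal/mol barrier at PBE0-D3(BJ)/def2-TZVP//B3LYP-D3(BJ)/def2-SVP in the gas phase, in electronic energy, above the separated molecules. The whole step comes out as a reaction energy of -78.7 kcal/mol at PBE0-D3(BJ)/def2-TZVP//B3LYP-D3(BJ)/def2-SVP in the gas phase, in electronic energy, between the separate, relaxed molecules of the two sides. From B3LYP-D3(BJ)/def2-SVP to PBE0-D3(BJ)/def2-TZVP//B3LYP-D3(BJ)/def2-SVP the barrier, counted from the separated molecules, rises by 3.6 kcal/mol; both barriers are in electronic energy in the gas phase.

A second single point on that saddle point and those minima delivers a 21.1 kcal/mol barrier at M06-2X/def2-TZVP//B3LYP-D3(BJ)/def2-SVP in the gas phase, in electronic energy, above the separated molecules. For the whole step it gives a reaction energy of -72.4 kcal/mol at M06-2X/def2-TZVP//B3LYP-D3(BJ)/def2-SVP in the gas phase, in electronic energy, between the separate, relaxed molecules of the two sides. From B3LYP-D3(BJ)/def2-SVP to M06-2X/def2-TZVP//B3LYP-D3(BJ)/def2-SVP the barrier, counted from the separated molecules, rises by 9.1 kcal/mol; both barriers are in electronic energy in the gas phase.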